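Bonds to make and break in `N#Cc1cccc([C@@H:4]([F:9])[CH2:3][SiH3:7])c1>>N#Cc1cccc([CH:4]=[CH2:3])c1.[F:9][SiH3:7]`: Si7-F9 forms, Si7-C3 breaks, C4-F9 breaks. As drawn, from left to right, this step is a four-centre beta-elimination of a 2-substituted ethylsilane.

Note to self, walk through the left side of the arrow atom by atom. The reactant is a benzene ring with two substituents meta to each other: a cyano group and a side chain of two carbons. C4 is the side-chain carbon bonded to the ring. It bears F9, one hydrogen and C3. Those are four different groups, and C4 is a stereocentre as drawn. C3 is a methylene carbon, bonded to C4 and to Si7. Si7 is the silicon of a silyl group and carries three hydrogens besides its bond to C3. The fluorine and the silicon stand on neighbouring carbons, and the reactant has no bond between them.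

Now the right side, where one molecule has become two. `[CH2:3]=[CH:4]c1cccc(C#N)c1` is the alkene: the same meta-substituted benzene ring with its cyano group, and C4 and C3 now form a vinyl group. `[F:9][SiH3:7]` is fluorosilane, with Si7 bonded to F9 and to its three hydrogens.

Following the atoms across the arrow: F9 starts on C4 and ends on Si7. Si7 starts on C3 and goes off with the fluorine as a separate molecule. C3-C4 rises to a double bond. C4 holds on to its hydrogen and its bond to the ring, and C3 holds on to both of its hydrogens. In the product C4 is no stereocentre any more.

What bears on the reacting atoms, then: the fluorine and the aryl group with its meta cyano group on C4, the silyl group on C3, and hydrogens on C3, C4 and Si7. The ring carbons and the cyano group show no bond change as drawn, and neither does any bond to hydrogen. One bond forms and two break, and all of them involve F9 or Si7.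

How far a bond has come means the share that it has made of its change in Wiberg bond order between the path's two ends; energies are electronic, at B3LYP-D3(BJ)/def2-SVP, in the gas phase, counted from the minimum at the reactant end of the path. 33.1 kcal/mol is the barrier, -15.6 kcal/mol the reaction energy. The saddle point in numbers: Si7-F9 1.89 Å (bond order 0.34), Si7-C3 2.08 Å (bond order 0.58) and C4-F9 1.92 Å (bond order 0.30). On the mean the three forming and breaking bonds have come 50% of their way at the saddle point; the 117 steps of its class computed alike show a median of 54%, eight of ten between 51% and 58%: this step lies at the lower edge of that span, within a point of its end. These steps split at their median reaction energy, -7.2 kcal/mol: the more downhill half has its saddle points at a median of 54%, the other half at 55%: within a point of each other: in this class the two halves do not part; this step is of the more downhill half. Over 167 classes computed alike the classes' saddle points lie at a median of 26% in the most downhill third of the classes, by their median reaction energies (-107.9 kcal/mol to -35.0 kcal/mol), of 39% in the middle third and of 51% in the third at the uphill end (-7.8 kcal/mol to +38.4 kcal/mol); this step's class, at -7.2 kcal/mol, stands in the last third; for related steps textbooks know this direction, the more downhill the earlier the saddle point, as the Hammond postulate. In this step's class the bonds have come within 4 points of the class's median in eight of ten or more of the steps: so much to allow for on a next step of the class.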